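The question is which bonds change between the labelled atoms in the step `C=[C:4](O)[C:2](=C)/[C:6](O)=[N:3]/N>>C=[C:4](O)[N:3](N)[C:6](O)=[C:2]=C`, what stands at those atoms, and what barrier the step has. C4-N3 has to form and C4-C2 has to break. By its class are meant the steps of two public data sets, computed anew, that share its pattern of bonds formed, broken and changed in order between the same elements. The reactant is an open chain with no ring and no formal charge. Its central carbon C2 carries a double bond to a methylene end and single bonds to C4 and C6. C4 carries a hydroxyl group and a double bond to a second methylene end. C6 carries a second hydroxyl group and a double bond to N3, and N3 carries an amino group. None of the labelled atoms C2, C4, C6 and N3 bears a hydrogen. The step is an isomerisation of one molecule: both sides hold five carbons, two oxygens and two nitrogens. The new bond and the broken bond carry C4, with its hydroxyl group and its methylene end, from C2 to N3. In the same step, C6-N3 drops to a single bond and C6-C2 rises to a double bond. At the saddle point C4, C2, C6 and N3 form a ring of four atoms. In the product N3 has three single bonds, to C4, C6 and the amino group, and C2 stands between two double bonds, one to C6 and one to its methylene end. Barriers from the minimum at the reactant end of the path, in electronic energy, in the gas phase, on geometries optimised at B3LYP-D3(BJ)/def2-SVP. The barrier of this step: 80.4 kcal/mol at B3LYP/def2-SVP; 80.5 kcal/mol at B3LYP-D3(BJ)/def2-SVP; the move, +0.1 kcal/mol. That move has a median of -0.1 kcal/mol in its class (282 steps computed alike) and runs from -0.8 kcal/mol to +0.5 kcal/mol in eight of ten: this step lies inside that span. A small median move, -0.1 kcal/mol: what counts on a next step of this class computed alike is the allowance, 0.7 kcal/mol around the barrier at B3LYP/def2-SVP with the median added: it held in eight of ten or more of these steps. For this step too the sum came within the allowance: 80.3 kcal/mol, 0.2 kcal/mol from its barrier at B3LYP-D3(BJ)/def2-SVP; taken as it is, the barrier at B3LYP/def2-SVP misses that at B3LYP-D3(BJ)/def2-SVP by 0.1 kcal/mol; this step is one of the 282 steps counted.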